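`[CH:9]#[N+:5][CH2-:3].C[C:6]#[C:8]c1cccc([N+](=O)[O-])c1`

Two bonds to make, C9-C8 and C3-C6, and none to break: `[CH:9]#[N+:5][CH2-:3].C[C:6]#[C:8]c1cccc([N+](=O)[O-])c1>>C[C:6]1=[C:8](c2cccc([N+](=O)[O-])c2)[CH:9]=[N:5][CH2:3]1`. As drawn, from left to right, this step is a 1,3-dipolar cycloaddition of a nitrile ylide to an alkyne.

The ylide `[CH:9]#[N+:5][CH2-:3]` is a chain of three heavy atoms. C9 carries one hydrogen and a triple bond to N5. N5 carries the formal positive charge and a single bond to C3, and C3 is a methylene end with the formal negative charge. The alkyne `C[C:6]#[C:8]c1cccc([N+](=O)[O-])c1` is internal, and its two ends differ. C6 carries a methyl group. C8 carries a phenyl ring, and that ring has a nitro group meta to the alkyne carbon. The labels pair the ends: the hydrogen-bearing C9 meets the aryl-bearing C8, and the methylene C3 meets the methyl-bearing C6. C8-C6 is a triple bond in the alkyne and a double bond in the product `C[C:6]1=[C:8](c2cccc([N+](=O)[O-])c2)[CH:9]=[N:5][CH2:3]1`. The carbon-nitrogen triple bond of the ylide is drawn there as a double bond. What is new in the product is a neutral five-membered ring with nitrogen as its one heteroatom. In that ring, C6 bears the methyl group and the new bond to C3, C8 bears the aryl group and the new bond to C9, and C3 is an uncharged methylene between N5 and C6.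

Both barriers are electronic energies in the gas phase, counted from the separated molecules, on geometries from B3LYP-D3(BJ)/def2-SVP. This step's barrier reads 8.5 kcal/mol at B3LYP-D3(BJ)/def2-SVP and 10.9 kcal/mol at ωB97M-V/def2-TZVP, a move by +2.4 kcal/mol. The class's own record, 143 steps computed alike: a median move of +2.8 kcal/mol, eight of ten from +2.2 kcal/mol to +3.5 kcal/mol: this step lies inside that span. For a next step of this class computed alike, add the class's median to its barrier at B3LYP-D3(BJ)/def2-SVP and allow 0.7 kcal/mol either way for the barrier at ωB97M-V/def2-TZVP: the sum lay that near in eight of ten or more of the steps counted. This step's own barriers, 8.5 kcal/mol at B3LYP-D3(BJ)/def2-SVP and 10.9 kcal/mol at ωB97M-V/def2-TZVP, differ by 2.4 kcal/mol; adding the median gives 11.3 kcal/mol and leaves 0.4 kcal/mol: within the allowance. The 143 steps counted do not include this step.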